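The bonds to be made and broken in `O=[S:5]1(=O)[CH2:8][CH:9]=[CH:3][C@@H:1]1c1ccoc1>>O=[S:5]=O.c1cc(/[CH:1]=[CH:3]/[CH:9]=[CH2:8])co1`: C8-S5 and C1-S5 break, C8-C9 rises to a double bond, C3-C1 rises to a double bond, and C9-C3 drops to a single bond. No new connection between atoms appears anywhere; every bond gained is extra order on a carbon-carbon link that is already drawn in the reactant.

Now the reactant, `O=[S:5]1(=O)[CH2:8][CH:9]=[CH:3][C@@H:1]1c1ccoc1`, atom by atom. It is a five-membered ring of S5, C1, C3, C9 and C8. S5 carries two oxygens, each doubly bonded, and neither of them takes part in the bond changes. C8 is a plain methylene end. C3 and C9 each carry one hydrogen and share the ring's double bond. C1 bears one hydrogen and the furan ring, attached through a furan carbon that is not bonded to the furan oxygen, and C1 is the stereocentre of the molecule.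

Cut both bonds at S5 and the ring has lost its sulfur. S5 leaves with its two oxygens as `O=S=O`, and the four carbons remain as an open chain in `[CH2:8]=[CH:9]/[CH:3]=[CH:1]/c1ccoc1`. That chain runs from the furan ring through C1, C3 and C9 to C8, with a double bond at each end of the chain and a single bond between them. The double bond between C1 and C3 is drawn trans, with the furan ring and C9 on opposite sides. C1 now has a double bond and one hydrogen, so it is no longer a stereocentre. The furan ring has no bond on the list of changes and stays attached to C1.

What remains to ask is the height of the saddle point that joins the ring to these two fragments.

No structure was relaxed in a solvent: each number there rests on single points at the gas-phase geometries and is set against the gas phase; energies are electronic, at B3LYP-D3(BJ)/def2-SVP, the barrier counted from the minimum at the reactant end of the path; 0.5 kcal/mol or less counts as about the same. The calculation gives a barrier of 14.9 kcal/mol in the gas phase for this loss of S5 from the ring. In acetonitrile the conductor-like model raises the barrier by 0.3 kcal/mol and SMD leaves it unchanged to the tenth of a kcal/mol: both count as about the same as in the gas phase. In toluene the conductor-like model raises the barrier by 0.2 kcal/mol and SMD lowers it by 0.2 kcal/mol: both count as about the same as in the gas phase. Between the two solvents in the conductor-like model the barrier differs by 0.1 kcal/mol, which counts as about the same. Charges are IAO charges. The labelled atoms are S5 and the four ring carbons C1, C3, C9 and C8 as drawn, and the bonds that change at them are C8-S5 and C1-S5, which break, C8-C9 and C3-C1, which rise to double bonds, and C9-C3, which drops to a single bond. The labelled atoms bear 0.57 e less charge, whatever its sign, at the transition state than at the reactant end of the path. Take 100 steps computed alike whose labelled atoms bear over 0.10 e less charge, signs aside, at the transition state: acetonitrile in the conductor-like model lowers the barrier in 31 of them, leaves it about the same in 36 and raises it in 33; this step is among the 36 with about the same barrier; in SMD acetonitrile leaves this step's barrier about the same. For steps of this kind the more reliable ωB97M-V/def2-TZVP puts the gas-phase barrier about 14 kcal/mol higher than B3LYP-D3(BJ)/def2-SVP does, which would make it about 29 kcal/mol for this step.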